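`N[C:7](=[O:3])[CH:4](O)[CH3:5]`

How large is the correction to the barrier of a step like this one, and what margin do I keep when I meet a further step of its class?

Start with the ring of four atoms at the saddle point, the ring in which the bonds change: C4, C5, C7 and O3. The step as drawn runs `N[C:7](=[O:3])[CH:4](O)[CH3:5]>>N[C:7]1([CH3:5])[O:3][CH:4]1O`. The class of this step gathers steps that start from one molecule, drawn from two public data sets and recomputed at one level, in each of which, as here, a carbon-carbon bond forms, a carbon-oxygen bond forms, a carbon-carbon bond breaks and a carbon-oxygen double bond becomes a single bond. The sorting looks at the changing bonds and at which of them share an atom, at nothing beyond in the molecule; the members hold up to 10 non-hydrogen atoms.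

The reactant is one open-chain molecule, a primary amide. Its carbonyl carbon C7 carries the amino group and the double bond to O3, and it is joined to C4. C4 bears a hydroxyl group and a hydrogen, and C5 is the methyl carbon attached to C4. Now read the changes off the drawing. C4-C5 breaks, which takes the methyl carbon off C4. C5-C7 forms, which puts that same methyl carbon on C7. C4-O3 forms, which joins the carbonyl oxygen to the carbon that has lost the methyl group, and C7-O3 drops to a single bond. The product is an epoxide with a new ring of three atoms, C4, C7 and O3, and O3 is now a ring oxygen with two carbon neighbours. In it C7 bears the amino group and the methyl group, and C4 bears the hydroxyl group and a hydrogen.

The two barriers told here count from the minimum at the reactant end of the path; in this class one molecule passes through the saddle point; all at B3LYP-D3(BJ)/def2-SVP in the gas phase, the geometries and harmonic frequencies too. The zero-point energy is the vibrational energy left at absolute zero; the saddle point's share less the starting point's is added to the electronic barrier. This step's barrier: 93.1 kcal/mol in electronic energy, 90.8 kcal/mol with zero-point energy; the correction is -2.3 kcal/mol. Among 118 steps of this class the correction runs from -3.8 kcal/mol to -1.5 kcal/mol in four cases of five, with -2.3 kcal/mol as its median; the step told here lies inside that range. With 2.3 kcal/mol taken off, the electronic barrier met the barrier with zero-point energy within 1.5 kcal/mol in at least four of five counted steps; the same serves for a further step of the class. Here: 90.8 kcal/mol with the median correction, 90.8 kcal/mol by the calculation: 0.0 kcal/mol apart, inside the margin.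

How often such an estimate holds was counted on some computed cases of the class; for further cases it may hold less often.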